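Take the bonds that have to be made and broken in `CC(=O)OC[C:8]#[C:7][CH2:5][O:1][S:2]C(C)C>>CC(=O)OC[C:8](=[C:7]=[CH2:5])[S@@:2](C(C)C)=[O:1]`: C8-S2 forms and C5-O1 breaks. Follow the atoms along the chain. On the left, S2 carries an isopropyl group and is bonded to O1, O1 is bonded to the methylene carbon C5, C5 is bonded to C7, and C7 is one end of the triple bond whose other end, C8, carries the acetate arm. On the right, S2 is bonded to C8 and keeps its isopropyl group, and O1 stays on S2 alone. What else has to change? C7-C5 rises to a double bond, and O1-S2 rises to a double bond as well, while C8-C7 is drawn triple on the left and double on the right. At the transition state the reacting atoms form a ring of five atoms: S2, O1, C5, C7 and C8.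

As drawn, from left to right, this step is a [2,3]-sigmatropic rearrangement of a propargylic sulfenate to an allenyl sulfoxide.

So how high is the saddle point between these two ends? And is that height one number, or several, once you change what you count and how you compute it?

For everything below, energies are given in electronic energy at ωB97M-V/def2-TZVP//B3LYP-D3(BJ)/def2-SVP in the gas phase and a barrier is counted from the reactant at its lowest located minimum, unless something else is named. On that footing the step has to cross a 20.4 kcal/mol barrier at ωB97M-V/def2-TZVP//B3LYP-D3(BJ)/def2-SVP in the gas phase, in electronic energy, above the reactant at its lowest located minimum.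

What does zero-point energy do to it? With that term the step shows a 19.1 kcal/mol barrier at ωB97M-V/def2-TZVP//B3LYP-D3(BJ)/def2-SVP in the gas phase, in electronic energy with zero-point energy, above the reactant at its lowest located minimum. Going from electronic energy to electronic energy with zero-point energy at B3LYP-D3(BJ)/def2-SVP in the gas phase lowers the barrier, counted from the reactant at its lowest located minimum, by 1.3 kcal/mol.

Now enthalpy: the step shows an 18.6 kcal/mol barrier at ωB97M-V/def2-TZVP//B3LYP-D3(BJ)/def2-SVP in the gas phase, in enthalpy, above the reactant at its lowest located minimum. Going from electronic energy to enthalpy at B3LYP-D3(BJ)/def2-SVP in the gas phase lowers the barrier, counted from the reactant at its lowest located minimum, by 1.8 kcal/mol.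

And free energy? Here you meet a 20.7 kcal/mol barrier at ωB97M-V/def2-TZVP//B3LYP-D3(BJ)/def2-SVP in the gas phase, in free energy (harmonic, 1 atm), above the reactant at its lowest located minimum. Going from electronic energy to free energy (harmonic, 1 atm) at B3LYP-D3(BJ)/def2-SVP in the gas phase moves the barrier, counted from the reactant at its lowest located minimum, by 0.3 kcal/mol: the two values count as about the same. Change the treatment of the low modes and you meet a 19.9 kcal/mol barrier at ωB97M-V/def2-TZVP//B3LYP-D3(BJ)/def2-SVP in the gas phase, in free energy (low modes after Grimme, 1 atm), above the reactant at its lowest located minimum. Going from electronic energy to free energy (low modes after Grimme, 1 atm) at B3LYP-D3(BJ)/def2-SVP in the gas phase moves the barrier, counted from the reactant at its lowest located minimum, by 0.5 kcal/mol: the two values count as about the same.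

A standard state fixes the reference concentration or pressure that each species in a free energy is referred to. Change the standard state and the harmonic figure is a 20.7 kcal/mol barrier at ωB97M-V/def2-TZVP//B3LYP-D3(BJ)/def2-SVP in the gas phase, in free energy (harmonic, 1 M), above the reactant at its lowest located minimum. Going from electronic energy to free energy (harmonic, 1 M) at B3LYP-D3(BJ)/def2-SVP in the gas phase moves the barrier, counted from the reactant at its lowest located minimum, by 0.3 kcal/mol: the two values count as about the same. Both changes at once give a 19.9 kcal/mol barrier at ωB97M-V/def2-TZVP//B3LYP-D3(BJ)/def2-SVP in the gas phase, in free energy (low modes after Grimme, 1 M), above the reactant at its lowest located minimum. Going from electronic energy to free energy (low modes after Grimme, 1 M) at B3LYP-D3(BJ)/def2-SVP in the gas phase moves the barrier, counted from the reactant at its lowest located minimum, by 0.5 kcal/mol: the two values count as about the same.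

Now keep the geometries and change only the level. On the geometries optimised at B3LYP-D3(BJ)/def2-SVP, the saddle point's and those of the minima on both sides, the barrier in electronic energy above the reactant at its lowest located minimum in the gas phase comes to 20.9 kcal/mol at B3LYP-D3(BJ)/def2-SVP, 23.4 kcal/mol at B3LYP/6-31G(d), 15.4 kcal/mol at PBE0-D3(BJ)/def2-TZVP, 23.8 kcal/mol at ωB97X-D/6-311+G(d,p) and 20.4 kcal/mol at ωB97M-V/def2-TZVP. Where does each stand against the level that made the geometries? With B3LYP-D3(BJ)/def2-SVP as the reference, B3LYP/6-31G(d)//B3LYP-D3(BJ)/def2-SVP gives a barrier, counted from the reactant at its lowest located minimum, that is 2.5 kcal/mol higher, in electronic energy in the gas phase. Next, with B3LYP-D3(BJ)/def2-SVP as the reference, PBE0-D3(BJ)/def2-TZVP//B3LYP-D3(BJ)/def2-SVP gives a barrier, counted from the reactant at its lowest located minimum, that is 5.5 kcal/mol lower, in electronic energy in the gas phase. And then, with B3LYP-D3(BJ)/def2-SVP as the reference, ωB97X-D/6-311+G(d,p)//B3LYP-D3(BJ)/def2-SVP gives a barrier, counted from the reactant at its lowest located minimum, that is 2.9 kcal/mol higher, in electronic energy in the gas phase.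

Where does the step lead? The step shows a reaction energy of 6.1 kcal/mol at B3LYP-D3(BJ)/def2-SVP in the gas phase, in electronic energy, between the minima at the two ends of the path. The step also shows a reaction energy of -1.8 kcal/mol at ωB97M-V/def2-TZVP//B3LYP-D3(BJ)/def2-SVP in the gas phase, in electronic energy, between the minima at the two ends of the path.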